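Bonds to make and break, read off `[CH:3]#[N+:1][NH-:6].CC/[CH:9]=[CH:2]/[N+](=O)[O-]>>CC[C@@H:9]1[CH:3]=[N:1][NH:6][C@H:2]1[N+](=O)[O-]`: C3-C9 and N6-C2 are the two that form, and none breaks outright. C3-N1 drops to a double bond from the triple bond drawn in the reactant, and C9-C2 drops to a single bond. N1-N6 is drawn single on both sides.

One reactant is a chain of three atoms: C3 carries one hydrogen and the triple bond to N1, N1 bears a formal plus charge, and N6 carries one hydrogen and a formal minus charge. The other reactant is a carbon-carbon double bond, drawn trans, with an ethyl group on C9 and a nitro group on C2. The chain has two ends, C3 and N6, and the double bond has two ends, C9 and C2. The labels pair them up: C3 bonds to C9, the carbon with the ethyl group, and N6 bonds to C2, the carbon with the nitro group.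

Walking round the product gives C9, C3, N1, N6, C2 and back to C9, so a five-membered ring closes. In that ring C3 keeps its hydrogen and has its double bond to N1, while N6 keeps its hydrogen and has single bonds to N1 and C2. C9 and C2 each keep one hydrogen and are drawn as stereocentres, C9 with the ethyl group and C2 with the nitro group. The formal charges of the chain are gone from the drawing, and the only formal charges left are the pair inside the nitro group.

C3-C9 and N6-C2 form in the same step, and at its saddle point the reacting atoms form a ring of five atoms. How high is the climb to that saddle point?

Each number in a solvent rests on single points at the gas-phase geometries, in electronic energy at B3LYP-D3(BJ)/def2-SVP, and is set against the gas phase; the barrier is counted from the complex of the two partners; up to 0.5 kcal/mol counts as about the same. For this step the calculation gives a barrier of 8.7 kcal/mol in the gas phase. For acetonitrile, the conductor-like model lowers the barrier by 2.4 kcal/mol; SMD lowers it by 2.4 kcal/mol. For toluene, the conductor-like model lowers the barrier by 1.3 kcal/mol; SMD lowers it by 1.2 kcal/mol. In the conductor-like model the barrier comes out 1.1 kcal/mol lower in acetonitrile than in toluene. By charge is meant the IAO charge. The labelled atoms are C3, N1 and N6 of the chain and C9 and C2 of the former double bond; at them C3-C9 and N6-C2 form, C3-N1 drops to a double bond and C9-C2 drops to a single bond. At the transition state the labelled atoms bear 0.20 e less charge, signs aside, than at the reactant end of the path. In every 100 steps computed alike whose labelled atoms bear over 0.10 e less charge, signs aside, at the transition state, acetonitrile in the conductor-like model lowers the barrier in 31, raises it in 33 and leaves it about the same in 36: this step belongs to the 31 with the lower barrier; in SMD acetonitrile lowers this step's barrier.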